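Student: How much does the barrier for adding dihydrogen across `[H]/[N:8]=[C:9](N)/[C:1](O)=[CH:7]\O` depend on the level at which it is evaluated?

Tutor: Begin with the bonds. The new bonds are C7-Ha and N8-Hb, and Hb-Ha breaks. Here is the whole step with its labels: `[H]/[N:8]=[C:9](N)/[C:1](O)=[CH:7]\O.[H][H]>>N[C:9]([NH2:8])=[C:1](O)[CH2:7]O`. Trace the chain that links the two ends. N8 is doubly bonded to C9, C9 is singly bonded to C1, and C1 is doubly bonded to C7. In the product `N[C:9]([NH2:8])=[C:1](O)[CH2:7]O`, C9-N8 drops to a single bond, C1-C9 rises to a double bond, and C7-C1 drops to a single bond. The two hydrogen atoms thus land on the outer atoms of a four-atom chain, and the double bond moves to the middle of it. At the saddle point the reacting atoms N8, C9, C1, C7, Ha and Hb form a ring of six atoms.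

Now your question can be put sharply. How high is the climb to that ring from the free molecules? And by how much does the number move when the energy is evaluated again at another level? One convention is needed for this: what follows is electronic energy at B3LYP-D3(BJ)/def2-SVP in the gas phase wherever nothing else is named, with each barrier counted from the separated molecules. The saddle point and the minima on both sides were optimised at that level, and each other level is a single-point energy on those structures.

At the geometry's own level the calculation finds a barrier of 47.0 kcal/mol in electronic energy above the separated molecules at B3LYP-D3(BJ)/def2-SVP in the gas phase. Next take the level of the same name with the dispersion term left off, which gives a barrier of 49.3 kcal/mol in electronic energy above the separated molecules at B3LYP/def2-SVP//B3LYP-D3(BJ)/def2-SVP in the gas phase. As for the shift, going from B3LYP-D3(BJ)/def2-SVP to B3LYP/def2-SVP//B3LYP-D3(BJ)/def2-SVP, in electronic energy in the gas phase, raises the barrier, counted from the separated molecules, by 2.4 kcal/mol.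

Then come the two levels with the other basis set. For the same step, one of them yields a barrier of 50.0 kcal/mol in electronic energy above the separated molecules at M06-2X/def2-TZVP//B3LYP-D3(BJ)/def2-SVP in the gas phase. Set against the starting value, going from B3LYP-D3(BJ)/def2-SVP to M06-2X/def2-TZVP//B3LYP-D3(BJ)/def2-SVP, in electronic energy in the gas phase, raises the barrier, counted from the separated molecules, by 3.0 kcal/mol. The remaining level returns a barrier of 48.7 kcal/mol in electronic energy above the separated molecules at ωB97M-V/def2-TZVP//B3LYP-D3(BJ)/def2-SVP in the gas phase. Here, going from B3LYP-D3(BJ)/def2-SVP to ωB97M-V/def2-TZVP//B3LYP-D3(BJ)/def2-SVP, in electronic energy in the gas phase, raises the barrier, counted from the separated molecules, by 1.7 kcal/mol.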